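`Fc1c(F)c(F)c(N=[C:5]=[N:4]c2c(F)c(F)c(F)c(F)c2F)c(F)c1F.[O:9]=[CH:2][OH:1]`

Two bonds have to be made, N4-H1 and C5-O9, and one has to be broken, O1-H1, in the reaction `Fc1c(F)c(F)c(N=[C:5]=[N:4]c2c(F)c(F)c(F)c(F)c2F)c(F)c1F.[O:9]=[CH:2][OH:1]>>Fc1c(F)c(F)c(/N=[C:5](/[NH:4]c2c(F)c(F)c(F)c(F)c2F)[O:9][CH:2]=[O:1])c(F)c1F`. As drawn, from left to right, this step is an addition of a carboxylic acid to a carbodiimide over a ring of six, giving the O-acylisourea. C5, the central carbon of the carbodiimide, carries a double bond to N4 and a double bond to a second nitrogen without a label. Each of these two nitrogens bears a pentafluorophenyl ring, attached through the one ring carbon that has no fluorine, and the five other ring carbons each carry a fluorine atom. The two aryl groups are identical, and the two nitrogens are equivalent as drawn. The second molecule is formic acid. Its carbon C2 carries one hydrogen, a double bond to O9 and a single bond to O1, and O1 bears H1. The oxygen that bonds to C5 is the carbonyl oxygen O9 of the acid, and the hydrogen that N4 takes up comes from the hydroxyl group at O1. Along with these changes, N4-C5 drops to a single bond, O9-C2 drops to a single bond and C2-O1 rises to a double bond. New in the product are the link from C5 to O9 and the hydrogen on N4: C5 now bears O9, N4 and the double-bonded second nitrogen, N4 bears the former H1 and its aryl ring, and O9 carries a formyl group made of C2, its hydrogen and the double-bonded O1. In this class two molecules meet at the saddle point; level, geometries and harmonic frequencies: B3LYP-D3(BJ)/def2-SVP; ideal gases, 298.15 K, 1 atm each; barriers count from the separated molecules. A free energy of activation holds more than the electronic barrier: the changes in zero-point energy and thermal enthalpy, and the entropy change times minus the temperature. The correction of +11.7 kcal/mol carries this step's electronic barrier, 5.5 kcal/mol, to the barrier in free energy, 17.2 kcal/mol. The entropy term alone comes to +13.4 kcal/mol: at the saddle point two molecules move as one unit, and free motion has turned into vibration. A median correction of +10.4 kcal/mol comes from 53 counted steps of the class; the range +9.5 kcal/mol to +11.4 kcal/mol covers four of five; the step told here lies over that range. The rule to carry over: electronic barrier plus 10.4 kcal/mol gives the barrier in free energy, within 1.0 kcal/mol for at least four in five counted steps. Applied here the rule yields 15.9 kcal/mol, the calculation 17.2 kcal/mol; that leaves 1.3 kcal/mol, which is outside the margin.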